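`COC(=O)[CH:1]=[N+:8]=[N-:5].COC[C:7](C)=[S:3]`

The ring in which the bonds change has five atoms, C1, N8, N5, C7 and S3, and the drawn reaction shows where each of them comes from: `COC(=O)[CH:1]=[N+:8]=[N-:5].COC[C:7](C)=[S:3]>>COC[C@:7]1(C)[N:5]=[N:8][C@@H:1](C(=O)OC)[S:3]1`. The step drawn here, read from left to right, is a 1,3-dipolar cycloaddition of a diazo compound to a thiocarbonyl group. C1 is the diazo carbon, with the ester group and one hydrogen on it, and N5 is the outer end of the nitrogen pair. C7 is the thiocarbonyl carbon, with a methyl group and a methoxymethyl group on it, and S3 is its sulfur. Two bonds form, C1-S3 and N5-C7. C1-N8 drops to a single bond, and S3-C7 drops to a single bond.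

For a chemist planning this step, the plain question is how high the pass is. One saddle point can be quoted as several numbers, though. From which starting point is it counted? With which method? In which medium?

As a reference, energies are given in electronic energy at ωB97M-V/def2-TZVP//B3LYP-D3(BJ)/def2-SVP in the gas phase, unless something else is named, and a barrier is counted from the separated molecules. On that footing the step has a barrier in electronic energy above the separated molecules at ωB97M-V/def2-TZVP//B3LYP-D3(BJ)/def2-SVP in the gas phase that comes to 9.5 kcal/mol.

Where else can the count begin? The calculation gives a barrier in electronic energy above the complex of the two partners at ωB97M-V/def2-TZVP//B3LYP-D3(BJ)/def2-SVP in the gas phase that comes to 14.4 kcal/mol. How far apart do the two zeros lie for the method that produced the geometries? Counted from the complex of the two partners the barrier in electronic energy at B3LYP-D3(BJ)/def2-SVP in the gas phase is 7.4 kcal/mol higher than counted from the separated molecules. Keep basis-set superposition in mind: with a double-zeta basis, partners that sit close use each other's basis functions, so the complex and the saddle point both come out a few kcal/mol too low relative to the separated molecules.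

Now the method itself. What happens when the structures stay put and the energy is worked out anew? Keeping the structures of the saddle point and of the minima on both sides as B3LYP-D3(BJ)/def2-SVP gave them, the barrier in electronic energy above the separated molecules in the gas phase is 4.7 kcal/mol at B3LYP-D3(BJ)/def2-SVP, 7.3 kcal/mol at M06-2X/6-31G(d), 7.1 kcal/mol at PBE0-D3(BJ)/def2-TZVP, 11.2 kcal/mol at ωB97X-D/6-311+G(d,p) and 9.5 kcal/mol at ωB97M-V/def2-TZVP. Taking the methods one at a time, going from B3LYP-D3(BJ)/def2-SVP to M06-2X/6-31G(d)//B3LYP-D3(BJ)/def2-SVP, in electronic energy in the gas phase, raises the barrier, counted from the separated molecules, by 2.6 kcal/mol. A second comparison of the same kind: going from B3LYP-D3(BJ)/def2-SVP to PBE0-D3(BJ)/def2-TZVP//B3LYP-D3(BJ)/def2-SVP, in electronic energy in the gas phase, raises the barrier, counted from the separated molecules, by 2.4 kcal/mol. A third: going from B3LYP-D3(BJ)/def2-SVP to ωB97X-D/6-311+G(d,p)//B3LYP-D3(BJ)/def2-SVP, in electronic energy in the gas phase, raises the barrier, counted from the separated molecules, by 6.5 kcal/mol.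

Last comes the surrounding medium, with two solvents and two continuum models for each. For the first solvent, going from the gas phase to a conductor-like polarizable continuum model of acetonitrile at B3LYP-D3(BJ)/def2-SVP, in electronic energy, raises the barrier, counted from the separated molecules, by 1.8 kcal/mol. With its other model, going from the gas phase to the SMD (solvation model based on density) continuum model of acetonitrile at B3LYP-D3(BJ)/def2-SVP, in electronic energy, raises the barrier, counted from the separated molecules, by 1.4 kcal/mol. For the second solvent, going from the gas phase to a conductor-like polarizable continuum model of toluene at B3LYP-D3(BJ)/def2-SVP, in electronic energy, moves the barrier, counted from the separated molecules, by 1.0 kcal/mol, which counts as about the same. With its other model, going from the gas phase to the SMD (solvation model based on density) continuum model of toluene at B3LYP-D3(BJ)/def2-SVP, in electronic energy, moves the barrier, counted from the separated molecules, by 0.9 kcal/mol, which counts as about the same.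

Where does the step lead once the ring has closed? The path has a reaction energy in electronic energy between the minima at the two ends of the path at B3LYP-D3(BJ)/def2-SVP in the gas phase that comes to -15.8 kcal/mol. The step shows a reaction energy in electronic energy between the minima at the two ends of the path at ωB97M-V/def2-TZVP//B3LYP-D3(BJ)/def2-SVP in the gas phase that comes to -22.4 kcal/mol.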